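The question is what happens in the step `CCC(=O)[N-:2][N+:1](C)=[CH2:9].CO[C:8]#[C:3]C>>CCC(=O)[N:2]1[N:1](C)[CH2:9][C:8](OC)=[C:3]1C`: which bonds change, how high the barrier is and what the transition state looks like.

The forecaster reasoned that in the azomethine imine the methylene carbon C9 would be the electrophilic end and the acylated nitrogen N2 the nucleophilic end. It reasoned that the methoxy group would push electron density onto the remote carbon C3, and that C8 would be the electrophilic carbon of the alkyne.

The step drawn here, read from left to right, is a 1,3-dipolar cycloaddition of an azomethine imine to an alkyne. Partner A is `[CH2:9]=[N+:1](C)[N-:2]C(=O)CC`, which bears N1, N2 and C9, and partner B is `C[C:3]#[C:8]OC`, which bears C3 and C8. As drawn, N1 carries a methyl group and a double bond to the methylene carbon C9. N2 carries the propanoyl group and the formal negative charge. In partner B the triple bond runs between C8, which carries the methoxy group, and C3, which carries a methyl group. Two bonds form, C9-C8 and N2-C3. In the same step C9-N1 drops to a single bond and the triple bond C8-C3 becomes a double bond. The product holds a five-membered ring with two neighbouring nitrogens.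

The forecaster concluded that this pairing would join electrophilic carbon to electrophilic carbon and nucleophilic nitrogen to nucleophilic carbon. The forecaster judged such a pairing to be polarity-mismatched. A barrier above that of a well-matched addition of this type was therefore expected. The forecaster assumed that no single donor-acceptor interaction would dominate, so that the two forming bonds would stay close in length. The forecaster reasoned that C9-C8 would still be the shorter of the two, because carbon-carbon bonding at a methylene end should develop sooner than bonding at the delocalised amide nitrogen. The forecaster pictured a central transition state, since the alkyne would be a poor, linear partner and the dipole would lose conjugation on ring closure. Both new bonds should then be stretched beyond their final lengths and yet clearly engaged.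

Turning to the calculation, energies are given in electronic energy at ωB97M-V/def2-TZVP//B3LYP-D3(BJ)/def2-SVP in the gas phase and a barrier is counted from the complex of the two partners, unless something else is named. The path has a single stage, and its saddle point has a single imaginary frequency of 334i cm-1. The climb to that point comes out as a barrier of 16.3 kcal/mol at ωB97M-V/def2-TZVP//B3LYP-D3(BJ)/def2-SVP in the gas phase, in electronic energy, above the complex of the two partners. The blind forecast of 24.0 kcal/mol for the barrier in electronic energy above the complex of the two partners at ωB97M-V/def2-TZVP//B3LYP-D3(BJ)/def2-SVP in the gas phase was 7.7 kcal/mol too high. The whole step comes with a reaction energy of -59.5 kcal/mol at ωB97M-V/def2-TZVP//B3LYP-D3(BJ)/def2-SVP in the gas phase, in electronic energy, between the minima at the two ends of the path.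

The frontier orbitals of the two molecules start from the HOMO of partner A at -6.0 eV at B3LYP-D3(BJ)/def2-SVP and the LUMO of partner A at -1.7 eV at B3LYP-D3(BJ)/def2-SVP. Beside them stand the HOMO of partner B at -6.2 eV at B3LYP-D3(BJ)/def2-SVP and the LUMO of partner B at 1.5 eV at B3LYP-D3(BJ)/def2-SVP. The gap from the HOMO of partner A to the LUMO of partner B at B3LYP-D3(BJ)/def2-SVP, 7.5 eV, is larger than the gap from the HOMO of partner B to the LUMO of partner A at B3LYP-D3(BJ)/def2-SVP, 4.4 eV.

Now the geometry of the saddle point. The optimised structure has C9-C8 at 2.12 Å at the transition state. The forecast of 2.25 Å for C9-C8 was 0.13 Å too long, which counts as a hit. The second forming bond appears as N2-C3 at 2.57 Å. The forecast of 2.35 Å for N2-C3 was 0.22 Å too short. The two forming bonds thus differ more in length than the forecaster expected. For comparison, the path ends with C9-C8 at 1.51 Å at the product end of the path and N2-C3 at 1.44 Å.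

How far have the bonds come at the saddle point? Bond orders are Wiberg bond orders in the IAO basis and charges are IAO charges, at B3LYP-D3(BJ)/def2-SVP. The two forming bonds appear as C9-C8 with a bond order of 0.33 at the transition state and N2-C3 with a bond order of 0.18. The two drawn multiple bonds appear as C9-N1 with a bond order of 1.42 and C8-C3 with a bond order of 2.38. C9-C8 has covered 33% of the way to its product bond order, and N2-C3 has covered 18% of the way to its product bond order. The two forming bonds have made 25% of their change in bond order on average, and the structure has a synchronicity of 0.70 at the transition state. The blind forecast that the transition state would be central does not hold: the transition state is early.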